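Study notes, dioxazolone step. The forecaster could see the structures, the bonds that change, the level, the medium and the question being asked. It could see no number of the calculation: no energy, no length, no bond order.

As drawn, the step is `CCc1ccc[c:1](-[c:9]2[n:7][o:4][c:5](=O)[o:8]2)c1>>CCc1ccc[c:1]([N:7]=[C:9]=[O:8])c1.O=[C:5]=[O:4]`.

The step drawn here, read from left to right, is a loss of carbon dioxide from a dioxazolone to an isocyanate (the Lossen type).

Reading the drawing: the reactant has a five-membered ring made of two carbons, two oxygens and one nitrogen. Going round it, the atoms are C9, N7, O4, C5 and O8, and then back to C9. C5 carries a carbonyl oxygen outside the ring. C9 carries the aryl ring through C1, and an ethyl group stands meta to C1 on that aryl ring. On the way to the products, C1-N7 forms, while C1-C9, N7-O4 and C5-O8 break. C9-O8 rises to a double bond, and O4-C5 rises to a double bond as well. So C9 ends up as the central carbon of the isocyanate, with N7 and O8 on either side of it, and C5 leaves with O4 and its carbonyl oxygen as carbon dioxide.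

Now the forecast. The forecaster reasoned that N7-O4 was the weakest bond in the ring. It expected that bond to be stretched well beyond a normal single bond at the transition state. The forecaster pictured C1 bound partly to both C9 and N7. C1-N7 should still be long there, with the aryl group only partly transferred. The forecaster reasoned that the barrier should be set mainly by breaking N7-O4 together with partial aryl migration. It expected bond breaking to lead and bond making to lag, with substantial change in both. The forecaster concluded that the transition state should be central.

Then the calculation, and the energies come next. For these notes, energies are given in electronic energy at ωB97M-V/def2-TZVP//B3LYP-D3(BJ)/def2-SVP in the gas phase, unless something else is named, and a barrier is counted from the minimum at the reactant end of the path.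

Across the whole step, the calculation has a reaction energy in electronic energy between the minima at the two ends of the path at ωB97M-V/def2-TZVP//B3LYP-D3(BJ)/def2-SVP in the gas phase that comes to -40.4 kcal/mol. For the climb, it has a barrier in electronic energy above the minimum at the reactant end of the path at ωB97M-V/def2-TZVP//B3LYP-D3(BJ)/def2-SVP in the gas phase that comes to 45.1 kcal/mol. The blind forecast of 31.0 kcal/mol for the barrier in electronic energy above the minimum at the reactant end of the path at ωB97M-V/def2-TZVP//B3LYP-D3(BJ)/def2-SVP in the gas phase lies 14.1 kcal/mol under the calculated value.

On to the geometry, with the nitrogen-oxygen bond up now. The path opens with N7-O4 at 1.41 Å at the reactant end of the path, and the optimised transition state has N7-O4 at 1.95 Å at the transition state. The forecast of 1.90 Å for N7-O4 is 0.05 Å shorter than the calculated value and counts as a hit.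

The new carbon-nitrogen bond comes to C1-N7 at 1.39 Å at the product end of the path, and the transition state has C1-N7 at 2.14 Å at the transition state. The forecast of 2.10 Å for C1-N7 is 0.04 Å shorter than the calculated value and counts as a hit.

The two other breaking bonds open the path with C1-C9 at 1.46 Å at the reactant end of the path and C5-O8 at 1.38 Å. The saddle point has C1-C9 at 1.53 Å at the transition state and C5-O8 at 2.06 Å.

Next, electrons instead of distances: the bond orders are of Wiberg's kind, in the IAO basis and the charges are IAO charges, at B3LYP-D3(BJ)/def2-SVP. Two ring oxygens are worth noting, with -0.21 e on O4 at the reactant end of the path and -0.30 e on O8. The saddle point carries -0.31 e on O4 at the transition state and -0.45 e on O8.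

Among the ring bonds that break, the bond order of C5-O8 at the transition state, 0.24, is smaller than that of N7-O4, 0.34. The bond to the migrating carbon shows a C1-C9 bond order of 0.84 at the transition state on the old side and a C1-N7 bond order of 0.18 on the new side. The two remaining bonds on the list have a C9-O8 bond order of 1.48 and an O4-C5 bond order of 1.66.

So how far has each bond come? N7-O4 stands at 66% of its change in bond order, and C5-O8 stands at 76% of its change in bond order. C1-N7 stands at 16% of its change in bond order, and C1-C9 stands at 21% of its change in bond order. The path runs in one stage. The four forming and breaking bonds have made 45% of their change in bond order on average at the transition state, and the structure has a synchronicity of 0.61 at the transition state. The blind forecast that the transition state would be central holds: this is a central transition state.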